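What can I read off this step from the drawing alone, atom by atom?

Start from the groups on the reacting atoms in `C/[N+:4]([CH2-:8])=[CH:2]\C#N.NC(=O)[CH:1]=[CH2:7]>>C[N:4]1[CH2:8][C@H:1](C(N)=O)[CH2:7][C@@H:2]1C#N`: the cyano group sits on C2, the methyl group on N4, and the carbamoyl group on C1. The step drawn here, read from left to right, is a 1,3-dipolar cycloaddition of an azomethine ylide to an alkene.

The ylide has N4 at its centre, with a formal positive charge, a double bond to C2 and a single bond to C8, a methylene carbon with a formal negative charge. The second reactant, acrylamide, has a double bond between C1 and C7, and C7 is its methylene end. C1 and C2 each carry one hydrogen.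

The product is one neutral molecule, a saturated five-membered ring with one nitrogen. The new bonds are C2-C7 and C8-C1. No bond breaks. C7-C1 drops to a single bond, as does the carbon-nitrogen double bond of the ylide. Neither formal charge remains in the product. The ring carbons C2 and C1 are separated by C7, and both are drawn with defined stereochemistry.

The comparison is of electronic energies in the gas phase; one set of geometries, optimised at B3LYP-D3(BJ)/def2-SVP, serves both levels; by reaction energy is meant the difference between the separate, relaxed molecules of the two sides. For this step the calculation gives a reaction energy of -59.3 kcal/mol at B3LYP-D3(BJ)/def2-SVP and of -66.1 kcal/mol at ωB97M-V/def2-TZVP; the shift is -6.8 kcal/mol. Over 449 counted steps of this class, shifts run from -8.5 kcal/mol to -5.0 kcal/mol in eight cases of ten, with a median of -6.9 kcal/mol; among those counted, this step lies inside that span. As to a further step of the class, take 6.9 kcal/mol off its reaction energy at B3LYP-D3(BJ)/def2-SVP to estimate the one at ωB97M-V/def2-TZVP; 1.9 kcal/mol is the margin, as far as that span reaches from the median; the margin is on the shift between the two levels alone, not on how accurate either level is. For this step the rule yields -59.3 kcal/mol less 6.9 kcal/mol, that is -66.2 kcal/mol, where ωB97M-V/def2-TZVP gives -66.1 kcal/mol; the difference, 0.1 kcal/mol, is inside the margin.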